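`CC(=O)OC[C:2]1=[N:7][C@H:6](C)[CH2:9]1>>CC(=O)OC[C:2](/[N:7]=[CH:6]\C)=[CH2:9]`

`C[C@@H:6]1[CH2:9][C:2](CC#N)=[N:7]1>>C/[CH:6]=[N:7]\[C:2](CC#N)=[CH2:9]`

As drawn, from left to right, either reaction is a four-electron ring opening of a 1-azetine.

In the acetoxymethyl member and the cyanomethyl member alike, the starting molecule holds a four-membered ring of one nitrogen and three carbons. Going round it, C2 is double-bonded to N7, N7 is singly bonded to C6, C6 carries a methyl group and one hydrogen, and C9, a ring methylene, joins C6 back to C2. One bond breaks, C9-C6, and that opens the ring; no new bond forms between atoms that were apart. C2-N7 drops to a single bond, while C9-C2 and N7-C6 each rise to a double bond. The one thing that differs is the group on C2. In the acetoxymethyl member it is a methylene carrying the oxygen of an acetate ester; in the cyanomethyl member it is a methylene carrying a cyano group. C2 is no end of the breaking bond: it stands next to C9, one end of that bond, and both of its ring bonds change order. Each product is an open chain: a methylene end, C9, is double-bonded to C2, which holds the group and is singly bonded to N7, and N7 is double-bonded to C6, which keeps its methyl group and hydrogen.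

Either member's barrier starts from the reactant at its lowest located minimum; gaps of 1.0 kcal/mol or less are left uncalled; each structure is the one optimised at B3LYP-D3(BJ)/def2-SVP, whatever the level of its energy; all barriers here are electronic energies in the gas phase.

At B3LYP/def2-SVP the barrier is 37.8 kcal/mol for the acetoxymethyl member and 39.6 kcal/mol for the cyanomethyl member: the two lie 1.8 kcal/mol apart, and the acetoxymethyl member has the lower barrier.

At B3LYP-D3(BJ)/def2-SVP one finds a barrier of 36.4 kcal/mol for the acetoxymethyl member and of 38.5 kcal/mol for the cyanomethyl member: the acetoxymethyl member has the lower one, by 2.1 kcal/mol.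

The barriers move by -1.4 kcal/mol for the acetoxymethyl member and by -1.1 kcal/mol for the cyanomethyl member between B3LYP/def2-SVP and B3LYP-D3(BJ)/def2-SVP; with its sign, as the cyanomethyl member's barrier less the acetoxymethyl member's, the gap reads +1.8 kcal/mol and then +2.1 kcal/mol: a move of 0.3 kcal/mol.

Over 399 counted pairs, made of 336 reactions of this class, a barrier's move has a median size of 0.3 kcal/mol, a gap's move one of 0.2 kcal/mol, and eight of ten gaps move by no more than 0.8 kcal/mol; of the 266 pairs whose gap is called at B3LYP/def2-SVP, the order is kept at B3LYP-D3(BJ)/def2-SVP by 254, turned round by none and too close to call for 12; this pair is one of those counted.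

Should a further pair of this class come up, the estimate of the gap at B3LYP-D3(BJ)/def2-SVP is the gap at B3LYP/def2-SVP, to within 0.8 kcal/mol in eight cases of ten; against a gap's 0.2 kcal/mol, a barrier's own median move is 0.3 kcal/mol: more, but not twice as much; none of these numbers says how accurate either level is.

This pair's own move of the gap, 0.3 kcal/mol, lies within the 0.8 kcal/mol of eight in ten; the acetoxymethyl member has the lower barrier at B3LYP/def2-SVP and at B3LYP-D3(BJ)/def2-SVP alike: the order holds.

How often such an estimate holds was counted on some computed cases of the class; for further cases it may hold less often.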